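Start with what sits on the reacting atoms in `C[N:2]=[N+:3]=[N-:4].NC(=O)[CH:7]=[CH2:8]>>C[N:2]1[N:3]=[N:4][C@H:7](C(N)=O)[CH2:8]1`. The azide `C[N:2]=[N+:3]=[N-:4]` carries a methyl group on N2. The alkene partner `NC(=O)[CH:7]=[CH2:8]` carries an amide group on C7, and C8 is a bare methylene end. Two bonds form, N2-C8 and N4-C7. The product `C[N:2]1[CH2:8][C@@H:7](C(N)=O)[N:4]=[N:3]1` has a five-membered ring. The other azide, `[N-:4]=[N+:3]=[N:2]c1cccc([N+](=O)[O-])c1`, has a 3-nitrophenyl group on N2 in place of the methyl group, and the alkene partner stays the same. The change therefore sits directly on N2, one end of a forming bond.

The forecaster reasoned that a methyl group would offer no way to spread charge along the nitrogen chain. It expected an aryl group on N2 to conjugate with the azide, and it reasoned that bending the azide would then need less energy. The meta nitro group should act mainly by induction, and the forecaster judged that its net effect would be small. The forecaster concluded that the 3-nitrophenyl member would have the lower barrier, and it guessed a figure for the gap between the two.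

What follows is electronic energy at ωB97M-V/def2-TZVP on geometries from B3LYP-D3(BJ)/def2-SVP in the gas phase wherever nothing else is named, with each barrier counted from the separated molecules. The blind forecast that the 3-nitrophenyl member would have the lower barrier does not hold: the barrier in electronic energy above the separated molecules at ωB97M-V/def2-TZVP//B3LYP-D3(BJ)/def2-SVP in the gas phase for the 3-nitrophenyl member, 16.2 kcal/mol, is higher than that for the methyl member, 14.2 kcal/mol. On the size of the gap, the blind forecast of 1.5 kcal/mol for the gap by which the 3-nitrophenyl member would lie below the other, both barriers taken in electronic energy above the separated molecules at ωB97M-V/def2-TZVP//B3LYP-D3(BJ)/def2-SVP in the gas phase, came out 3.5 kcal/mol too large. Set side by side, the barrier in electronic energy above the separated molecules at ωB97M-V/def2-TZVP//B3LYP-D3(BJ)/def2-SVP in the gas phase of the 3-nitrophenyl member lies 2.0 kcal/mol above that of the methyl member.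

Now the transition states. The bond orders are of Wiberg's kind, in the IAO basis and the charges are IAO charges, at B3LYP-D3(BJ)/def2-SVP. The new group stands on N2, and the bond to look at is N2-C8. N2-C8 at the transition state of the 3-nitrophenyl member, 2.10 Å, is longer than that bond at the transition state of the methyl member, 2.05 Å. The other end of the azide is N4, with its bond to C7. N4-C7 at the transition state of the methyl member, 2.27 Å, is longer than that bond at the transition state of the 3-nitrophenyl member, 2.20 Å.

How evenly do the two bonds change within each member? N2-C8 at the transition state of the methyl member, 2.05 Å, is shorter than N4-C7, 2.27 Å. At the transition state of the 3-nitrophenyl member, N2-C8 and N4-C7 are about equally far along. As for where the saddle point sits on the path, the transition state is early in both members.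

Next come the charges on the reacting atoms. In the calculation, the two members are about the same in the charge on N2, the charge on C8 and the charge on C7, all at the transition state. N4 remains to be read, and here the calculation sets N4 with a charge of -0.16 e at the transition state of the methyl member beside N4 with a charge of -0.14 e at the transition state of the 3-nitrophenyl member.

The step ends at the ring, and the reaction energy in electronic energy between the separate, relaxed molecules of the two sides at ωB97M-V/def2-TZVP//B3LYP-D3(BJ)/def2-SVP in the gas phase for the methyl member, -33.7 kcal/mol, and that for the 3-nitrophenyl member, -33.5 kcal/mol, are about the same.

Does the N4-C7 distance at the transition state go along with the barrier in this pair?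

In this pair the lower barrier in electronic energy above the separated molecules at ωB97M-V/def2-TZVP//B3LYP-D3(BJ)/def2-SVP in the gas phase goes with the longer N4-C7 distance at the transition state.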